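How far along its path does the saddle point of this step lie, and where does that stand among steps of its kind?

Let us begin at the reactant end of the path, where each molecule still has every bond as drawn on the left of this scheme: `Clc1ccc([CH:9]=[N+:8]=[N-:7])cc1.C[C:1]#[C:3]Br>>C[C:1]1=[C:3](Br)[N:7]=[N:8][C@H:9]1c1ccc(Cl)cc1`. The step drawn here, read from left to right, is a 1,3-dipolar cycloaddition of a diazo compound to an alkyne.

Take the molecule `[N-:7]=[N+:8]=[CH:9]c1ccc(Cl)cc1` atom by atom. C9 is a carbon that carries one hydrogen and a benzene ring, and a double bond joins it to N8. N8 bears a formal positive charge and is joined by a double bond to the terminal N7, which bears a formal negative charge. The reacting end of this molecule is therefore a chain of three atoms, C9, N8 and N7, and neither nitrogen carries any group. The benzene ring next to C9 holds a chlorine atom at the para position relative to C9.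

The other molecule, `C[C:1]#[C:3]Br`, is short. A triple bond joins C1 and C3. C1 carries a methyl group, C3 carries a bromine atom, and neither carbon carries anything else.

Now read across to the right-hand side, `C[C:1]1=[C:3](Br)[N:7]=[N:8][C@H:9]1c1ccc(Cl)cc1`. Two bonds form. C9-C1 forms between the carbon of the diazo end and the alkyne carbon that bears the methyl group. N7-C3 forms between the terminal nitrogen and the alkyne carbon that bears the bromine atom. C9-N8 drops to a single bond, and C1-C3 drops to a double bond. N7 and N8 are drawn with a double bond on both sides of the scheme, and both formal charges are gone from the product.

The groups stay where they were. The methyl group remains on C1 and the bromine atom on C3. C9 keeps its hydrogen and its chlorinated benzene ring, and single bonds now join it to C1 and N8.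

At the saddle point, the reacting atoms form a ring of five atoms: C9, C1, C3, N7 and N8.

How far a bond has come means the share that it has made of its change in Wiberg bond order between the path's two ends; energies are electronic, at B3LYP-D3(BJ)/def2-SVP, in the gas phase, counted from the complex of the two partners. 20.4 kcal/mol is the barrier, -46.2 kcal/mol the reaction energy. At the saddle point C9-C1 measures 2.33 Å (bond order 0.26) and N7-C3 measures 2.27 Å (bond order 0.25). 25%: so far, on the mean, the two forming bonds have come at the saddle point; over 233 steps of the class, computed alike, the median is 27%, and the middle eight tenths run from 23% to 30%: this step lies inside that span. Halved at the median of their reaction energies, -44.0 kcal/mol, these steps show a median of 25% at the saddle points of the more downhill half and of 28% in the other half: in this class the bonds have come less far at the saddle points of the more downhill steps; this step is of the more downhill half. Three classes, computed alike and ordered by their median reaction energies, each with that median and, behind it, the median of how far the bonds have come at its saddle points: this step's class, 233 steps: -44.0 kcal/mol, 27%; a hetero-Diels-Alder reaction of a heterodiene with an alkene, 165 steps: -29.0 kcal/mol, 35%; a [2+2] cycloreversion of a beta-lactam to an alkene and an isocyanate, 34 steps: +13.8 kcal/mol, 66%.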